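`C[BH-:5](C)[N+:6](C1OCCO1)=[CH2:2]`

The bond to be made is H5-C2 and the bond to be broken is B5-H5 in the reaction `C[BH-:5](C)[N+:6](C1OCCO1)=[CH2:2]>>C[B:5](C)[N:6](C1OCCO1)[CH3:2]`. The step drawn here, read from left to right, is a hydride shift from boron to carbon in the Lewis adduct of a borane and an imine. The step starts from the Lewis adduct of the borane and the imine, and the B-N bond stays; the saddle point and the path are computed here for that adduct alone, in the gas phase. The reactant is drawn with a positive formal charge on N6 and a negative one on B5, and the molecule as a whole is neutral. B5 has four bonds: to two methyl groups, to N6 and to H5. C2 is a terminal methylene carbon, doubly bonded to N6 and bearing two hydrogen atoms. B5 and C2 are both bonded to N6, so H5 changes its partner across a chain of three atoms, B5, N6 and C2. The remaining substituent on N6 is a saturated ring. That ring has five members, two of them oxygen atoms, and it is attached through the carbon that stands between the two oxygens. The product is a neutral aminoborane, drawn with no formal charges. In it, H5 is the third hydrogen on C2, which is now a methyl group on N6. C2-N6 drops to a single bond in the same step. B5 has three bonds in the product and has lost its negative formal charge, and N6 has lost its positive one.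

The class is one in which one molecule becomes another; each reaction energy is the difference between the reactant and the product, each at its lowest located minimum: what the product side has, less what the reactant side has; energies, geometries and harmonic frequencies alike come from B3LYP-D3(BJ)/def2-SVP, gas phase. This step has an electronic reaction energy of -40.2 kcal/mol; with zero-point energy it stands at -39.0 kcal/mol: a correction of +1.2 kcal/mol. Every vibration keeps some energy even at absolute zero, its zero-point energy; the number of molecules stays the same, so no free motion is traded for vibration: the correction comes from vibrations that have grown stiffer or softer. For the 14,077 computed steps of whatever class in which one molecule becomes another, the largest with 26 non-hydrogen atoms, the median of the corrections is 0.0 kcal/mol and four in five fall between -0.9 kcal/mol and +1.8 kcal/mol; so a step of no known class is estimated by its electronic reaction energy unchanged, with 1.8 kcal/mol as the margin. +1.8 kcal/mol is the median correction of 90 counted steps of this one class; four in five of them lie from +1.1 kcal/mol to +2.8 kcal/mol; this step lies inside that range. On a further step of the class the estimate of the reaction energy with zero-point energy is its electronic reaction energy plus 1.8 kcal/mol, give or take 1.0 kcal/mol, that range's farthest reach from its median; what the margin covers is the correction's spread, not the error of a reaction energy. Here the rule by the count of molecules leaves -40.2 kcal/mol as it stands, and the calculation gives -39.0 kcal/mol: a gap of 1.2 kcal/mol, inside that rule's margin of 1.8 kcal/mol. The class's rule, worked likewise: -40.2 kcal/mol plus 1.8 kcal/mol gives -38.4 kcal/mol, 0.6 kcal/mol from the computed -39.0 kcal/mol, inside the class's margin of 1.0 kcal/mol; the nearer estimate is the class's.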